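In the reactant `COC(=O)OC[CH2:6][N+:1]#[C-:9]`, the isocyano group is attached to C6 through its nitrogen, N1, which carries a formal positive charge, while the terminal carbon C9 carries a formal negative charge. C6 is a methylene carbon. Its neighbour along the chain is a second methylene group, which bears an oxygen of the methyl carbonate. The step drawn here, read from left to right, is a rearrangement of an isocyanide to a nitrile. In the product `COC(=O)OC[CH2:6][C:9]#[N:1]`, the chain ends in a cyano group attached through C9, with N1 at its terminus, and the formal charges are gone. Two bonds change in the same step: the new bond C6-C9 forms and C6-N1 breaks. The two atoms of the group stay bonded to each other, and the methylene carbon C6 exchanges a nitrogen neighbour for a carbon neighbour.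

The saddle point of this step and the minima on both sides were optimised at B3LYP-D3(BJ)/def2-SVP in the gas phase, and every other level named below is a single point on those geometries. How high is the barrier, what energy separates the two sides, and how far do these numbers differ from level to level? Energies are given in electronic energy at B3LYP-D3(BJ)/def2-SVP in the gas phase, unless something else is named, and a barrier is counted from the reactant at its lowest located minimum. For the level of the geometries, the calculation gives a 43.8 kcal/mol barrier in electronic energy above the reactant at its lowest located minimum at B3LYP-D3(BJ)/def2-SVP in the gas phase. Between the two sides stands a -20.4 kcal/mol reaction energy in electronic energy between the separate, relaxed molecules of the two sides at B3LYP-D3(BJ)/def2-SVP in the gas phase.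

The series of single points opens with a 40.1 kcal/mol barrier in electronic energy above the reactant at its lowest located minimum at B3LYP/6-31G(d)//B3LYP-D3(BJ)/def2-SVP in the gas phase. For the two sides, this single point yields a -22.3 kcal/mol reaction energy in electronic energy between the separate, relaxed molecules of the two sides at B3LYP/6-31G(d)//B3LYP-D3(BJ)/def2-SVP in the gas phase. In electronic energy in the gas phase, the change from B3LYP-D3(BJ)/def2-SVP to B3LYP/6-31G(d)//B3LYP-D3(BJ)/def2-SVP lowers the barrier, counted from the reactant at its lowest located minimum, by 3.7 kcal/mol. With that basis set kept and the functional exchanged, the computed result is a 39.7 kcal/mol barrier in electronic energy above the reactant at its lowest located minimum at M06-2X/6-31G(d)//B3LYP-D3(BJ)/def2-SVP in the gas phase. The two sides are then separated by a -20.9 kcal/mol reaction energy in electronic energy between the separate, relaxed molecules of the two sides at M06-2X/6-31G(d)//B3LYP-D3(BJ)/def2-SVP in the gas phase. In electronic energy in the gas phase, the change from B3LYP-D3(BJ)/def2-SVP to M06-2X/6-31G(d)//B3LYP-D3(BJ)/def2-SVP lowers the barrier, counted from the reactant at its lowest located minimum, by 4.1 kcal/mol. With that functional kept and the basis set exchanged, the next single point comes to a 39.2 kcal/mol barrier in electronic energy above the reactant at its lowest located minimum at M06-2X/def2-TZVP//B3LYP-D3(BJ)/def2-SVP in the gas phase. Its counterpart for the two sides is a -20.2 kcal/mol reaction energy in electronic energy between the separate, relaxed molecules of the two sides at M06-2X/def2-TZVP//B3LYP-D3(BJ)/def2-SVP in the gas phase. In electronic energy in the gas phase, the change from B3LYP-D3(BJ)/def2-SVP to M06-2X/def2-TZVP//B3LYP-D3(BJ)/def2-SVP lowers the barrier, counted from the reactant at its lowest located minimum, by 4.6 kcal/mol. Keeping this basis set and exchanging the functional once again, the final single point provides a 40.5 kcal/mol barrier in electronic energy above the reactant at its lowest located minimum at ωB97X-D/def2-TZVP//B3LYP-D3(BJ)/def2-SVP in the gas phase. For the two sides, it provides a -21.2 kcal/mol reaction energy in electronic energy between the separate, relaxed molecules of the two sides at ωB97X-D/def2-TZVP//B3LYP-D3(BJ)/def2-SVP in the gas phase. In electronic energy in the gas phase, the change from B3LYP-D3(BJ)/def2-SVP to ωB97X-D/def2-TZVP//B3LYP-D3(BJ)/def2-SVP lowers the barrier, counted from the reactant at its lowest located minimum, by 3.3 kcal/mol.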